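`C[C:9](C)=[C:4]=O.FC(F)[C:1]#[CH:7]>>C[C:9]1(C)[C:4](=O)[C:1](C(F)F)=[CH:7]1`

`C[C:9](C)=[C:4]=O.C[Si](C)(C)[C:1]#[CH:7]>>C[Si](C)(C)[C:1]1=[CH:7][C:9](C)(C)[C:4]1=O`

Taken from left to right as drawn, the one reaction is a [2+2] cycloaddition of a ketene with an alkyne to a cyclobutenone and so is the other.

One swap separates the two drawings: C1 carries a difluoromethyl group in the difluoromethyl member and a trimethylsilyl group in the trimethylsilyl member. Left-hand side, both members: the same ketene, with two methyl groups on C9 and the oxygen on C4, plus a terminal alkyne whose C7 carries the hydrogen and whose C1 carries the varied group. Right-hand side, both members: one molecule, a four-membered carbon ring with a ketone and a ring double bond. New on the right in both: C9-C7 forms and C4-C1 forms, and the ring runs C9, C4, C1, C7 and back to C9. No pair of bonded atoms comes apart. C9-C4, double on the left, drops to a single bond; C1-C7, triple on the left, is double on the right. The varied group sits directly on C1 on both sides, on an atom whose bonds change. On the left that atom is an alkyne carbon; on the right it is a ring carbon bonded to the ketone carbon C4 and double-bonded to C7, with C9 across the ring from it. The attachment runs through carbon in the difluoromethyl member and through silicon in the trimethylsilyl member.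

Structures are not part of the comparison: reactants and products are the gas-phase ones in both media; right-hand side less left-hand side, taken between the separate, relaxed molecules of the two sides: that is either member's reaction energy; lower means further towards the negative; at 1.0 kcal/mol or less apart, two reaction energies are too close to call; the level B3LYP-D3(BJ)/def2-SVP and electronic energy are common to the four reaction energies.

The difluoromethyl member's reaction energy in the gas phase amounts to -48.4 kcal/mol, the trimethylsilyl member's to -39.8 kcal/mol; the two differ by 8.6 kcal/mol, with the difluoromethyl member the lower.

The difluoromethyl member has a reaction energy of -48.4 kcal/mol in a conductor-like polarizable continuum model of toluene, the trimethylsilyl member one of -39.4 kcal/mol; the difluoromethyl member's reaction energy is the lower of the two, by 9.0 kcal/mol.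

Subtracting the difluoromethyl member's reaction energy from the trimethylsilyl member's gives the energy of a formal exchange: the trimethylsilyl member's reaction forwards, the difluoromethyl member's backwards.

On going from the gas phase to the conductor-like model of toluene the reaction energy of the difluoromethyl member shifts by 0.0 kcal/mol, the one of the trimethylsilyl member by +0.4 kcal/mol; that takes the difference from +8.6 kcal/mol to +9.0 kcal/mol: a change of 0.4 kcal/mol.

For this class the count runs over 63 pairs, which draw on 55 reactions: by size, reaction energies shift by 0.5 kcal/mol in the median and differences change by 0.3 kcal/mol; eight in ten differences change by no more than 0.9 kcal/mol; a lower member can be named in the gas phase in 57 pairs: in the conductor-like model of toluene the same member is lower in 54, the other in none, and the call is too close in 3; this pair is part of that count.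

Looking ahead to the next pair of this class, take the difference in the conductor-like model of toluene to be its value in the gas phase: within 0.9 kcal/mol of that value eight times out of ten; in 54 of the 57 ranked pairs the lower member stays the same; single reaction energies are shifted more, but less than twice as much: 0.5 kcal/mol against 0.3 kcal/mol in the median; whether the continuum model is right in itself, these counts do not say.

The rule, applied to this pair, misses by 0.4 kcal/mol, within the 0.9 kcal/mol allowed; in the gas phase as in the conductor-like model of toluene, the lower reaction energy belongs to the difluoromethyl member.

How often such an estimate holds was counted on some computed cases of the class; for further cases it may hold less often.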